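`CC(=O)[C:2]#[N+:1][O-:4].C1COC([C:9]#[N:6])O1`

Reading the drawing: C2 of the nitrile oxide carries an acetyl group, with the carbonyl carbon bonded straight to C2, and C9 of the nitrile carries a five-membered ring with two oxygens, attached through the ring carbon that lies between those oxygens. N6 and O4 are terminal atoms with no group on them. The whole step as labelled: `CC(=O)[C:2]#[N+:1][O-:4].C1COC([C:9]#[N:6])O1>>CC(=O)[c:2]1[n:1][o:4][c:9](C2OCCO2)[n:6]1`. The step drawn here, read from left to right, is a 1,3-dipolar cycloaddition of a nitrile oxide to a nitrile. In the nitrile oxide the atoms run C2, N1, O4 in a line of three: C2-N1 is drawn as a triple bond, N1 has a formal plus charge and O4 a formal minus charge. The nitrile has one triple bond, N6-C9. The right side is a single molecule, an oxadiazole, whose five-membered ring runs C2, N1, O4, C9, N6 and back to C2. Two bonds are new on the product side: C2-N6 forms and O4-C9 forms. In a Kekulé drawing of the product, C2-N1 and N6-C9 are double bonds, and the formal charges on N1 and O4 are gone.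

The comparison is of electronic energies in the gas phase; each reaction energy is taken between the separate, relaxed molecules of the two sides; the two levels differ in how the energy is computed, not in the structures: the geometries are those of B3LYP-D3(BJ)/def2-SVP. This step's reaction energy reads -58.1 kcal/mol at M06-2X/def2-TZVP and -61.3 kcal/mol at ωB97M-V/def2-TZVP; that is a shift of -3.2 kcal/mol. Among the 66 steps counted for this class, the shift has its median at -3.9 kcal/mol; -4.5 kcal/mol to -2.7 kcal/mol holds eight of ten; among those counted, this step lies inside that span. As to a further step of the class, the estimate of the reaction energy at ωB97M-V/def2-TZVP is the value at M06-2X/def2-TZVP less 3.9 kcal/mol, allowing 1.2 kcal/mol, as far as that span reaches from the median; that margin is on the change of level alone. On this step: -58.1 kcal/mol less 3.9 kcal/mol gives -62.0 kcal/mol; the calculation at ωB97M-V/def2-TZVP has -61.3 kcal/mol, 0.7 kcal/mol away, inside the margin.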